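`Fc1cccc([C:9]([C:6]2=[C:7]([CH3:3])CCC2)=[O:5])c1>>Fc1cccc(/[C:9](=[C:6]2\CCC[C:7]2=[CH2:3])[OH:5])c1`

`Fc1c(F)c(F)c([C:9]([C:6]2=[C:7]([CH3:3])CCC2)=[O:5])c(F)c1F>>Fc1c(F)c(F)c(/[C:9](=[C:6]2\CCC[C:7]2=[CH2:3])[OH:5])c(F)c1F`

The pair shown is made of two reactions of a single class: each time, from left to right as drawn, a [1,5] sigmatropic shift of hydrogen from a methyl group, cis to the carbonyl group, to the oxygen of an enone or enal, giving a dienol.

The single change between the two structures is the group on C9: the 3-fluorophenyl member carries a phenyl ring with one fluorine atom, the pentafluorophenyl member a phenyl ring with five. On the left-hand side of each reaction stands an enone. C9 is its carbonyl carbon, double-bonded to O5 and single-bonded to C6. C6 is double-bonded to C7 within a five-membered ring, C7 bears the methyl carbon C3, and H3 is one of the three hydrogens on C3. On the right-hand side stands a dienol, whose two carbon-carbon double bonds both lie outside the five-membered ring. In both reactions H3-O5 is a new bond and H3-C3 is lost. C3-C7 rises to a double bond and C6-C9 rises to a double bond. C7-C6 drops to a single bond and C9-O5 drops to a single bond. On each side the changed group stands on C9, an atom whose bonds change, joined to it through a carbon of the phenyl ring. The fluorine atoms are further off. In the 3-fluorophenyl member the one fluorine stands meta to that ring carbon; in the pentafluorophenyl member fluorine occupies both ortho positions, both meta positions and the para position.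

Either member's reaction energy is a difference between the reactant and the product, each at its lowest located minimum: right-hand side less left-hand side; in the solvent model no structure is relaxed again: reactants and products stand as optimised in the gas phase; the reaction energies compared are electronic ones, from the single level B3LYP-D3(BJ)/def2-SVP; lower means further towards the negative; at 1.0 kcal/mol or less apart, two reaction energies are too close to call.

The reaction energies in the gas phase are 12.1 kcal/mol (the 3-fluorophenyl member) and 11.6 kcal/mol (the pentafluorophenyl member), 0.5 kcal/mol from each other: no lower member is named.

In a conductor-like polarizable continuum model of acetonitrile the reaction energy of the 3-fluorophenyl member is 13.3 kcal/mol and that of the pentafluorophenyl member 12.1 kcal/mol: the pentafluorophenyl member is lower in reaction energy by 1.2 kcal/mol.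

The pentafluorophenyl member's reaction energy less the 3-fluorophenyl member's equals the energy of an exchange on paper, in which the pentafluorophenyl member's reaction runs forwards and the 3-fluorophenyl member's backwards.

On going from the gas phase to the conductor-like model of acetonitrile the reaction energy of the 3-fluorophenyl member shifts by +1.2 kcal/mol, the one of the pentafluorophenyl member by +0.5 kcal/mol; the difference was -0.5 kcal/mol and becomes -1.2 kcal/mol: a change of 0.7 kcal/mol.

In this class, where 148 pairs of 120 reactions are counted, this change of medium shifts a reaction energy by 1.1 kcal/mol and the difference within a pair by 0.3 kcal/mol, median sizes; in eight pairs out of ten the difference changes by at most 0.7 kcal/mol; a lower member can be named in the gas phase in 89 pairs: in the conductor-like model of acetonitrile the same member is lower in 85, the other in none, and the call is too close in 4; this pair was itself counted for the class.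

In the case of one more pair from this class, the difference in the gas phase is kept as the estimate in the conductor-like model of acetonitrile, with 0.7 kcal/mol either way covering eight cases out of ten; the lower member stays the lower in 85 of 89 pairs that can be ranked; one reaction energy alone shifts by 1.1 kcal/mol in the median, at least double the 0.3 kcal/mol of a difference; the counts compare one setting with the other and give no verdict on the continuum model.

The rule, applied to this pair, misses by 0.7 kcal/mol, within the 0.7 kcal/mol allowed; and a ranking is possible in the conductor-like model of acetonitrile (the pentafluorophenyl member lower) but not in the gas phase.

How often such an estimate holds was counted on some computed cases of the class; for further cases it may hold less often.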